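`O=C[C:7]([CH:8]=[CH2:1])=[CH2:9].C[C:5](c1ccccc1)=[S:2]`

Both reactions start from the same diene, `O=C[C:7]([CH:8]=[CH2:1])=[CH2:9]`, and join it to a thioketone whose carbon C5 carries a methyl group. The phenyl member, drawn with its labels, runs as `O=C[C:7]([CH:8]=[CH2:1])=[CH2:9].C[C:5](c1ccccc1)=[S:2]>>C[C@:5]1(c2ccccc2)[CH2:9][C:7](C=O)=[CH:8][CH2:1][S:2]1`. Two new bonds form in the same step, C9-C5 and C1-S2, and a six-membered ring closes through S2, C5, C9, C7, C8 and C1. Within that ring C7-C8 rises to a double bond, while C9-C7, C8-C1 and C5-S2 drop to single bonds.

The one difference is the group on C5: phenyl in `C[C:5](=[S:2])c1ccccc1`, 2-furyl in `C[C:5](=[S:2])c1ccco1`. This group stands directly on an atom that gains a bond, as C5 receives C9 and keeps S2 in the new ring. What does the exchange do to the barrier? Does it reach only the new bond at C5, or also C1-S2 at the opposite end of the diene?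

What follows is electronic energy at ωB97M-V/def2-TZVP on geometries from B3LYP-D3(BJ)/def2-SVP in the gas phase, with each barrier counted from the separated molecules, wherever nothing else is named. In the calculation, from the 2-furyl member to the phenyl member the barrier in electronic energy above the separated molecules at ωB97M-V/def2-TZVP//B3LYP-D3(BJ)/def2-SVP in the gas phase goes down by 1.1 kcal/mol, from 12.4 kcal/mol to 11.3 kcal/mol.

Next come the transition states, each with a ring of six reacting atoms and the exo shape. The new bond at the exchanged position is the one to inspect next. C9-C5 at the transition state of the phenyl member, 2.31 Å, is shorter than that bond at the transition state of the 2-furyl member, 2.38 Å. Across the diene, at the sulfur, C1-S2 at the transition state of the 2-furyl member, 2.37 Å, is shorter than that bond at the transition state of the phenyl member, 2.48 Å.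

By bond order is meant the Wiberg bond order in the IAO basis, at B3LYP-D3(BJ)/def2-SVP. How far have the two new bonds come by this measure? The mean share of their change in bond order that the two forming bonds have made at the transition state of the 2-furyl member, 37%, and that at the transition state of the phenyl member, 35%, are about the same. As to the place of the saddle point on the path, the transition state is early in both members. How evenly do the two bonds change? The synchronicity at the transition state of the 2-furyl member, 0.83, is smaller than that at the transition state of the phenyl member, 0.95, and at the transition state of the phenyl member, C1-S2 and C9-C5 are about equally far along.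

The step ends at the ring product, `C[C@]1(c2ccccc2)CC(C=O)=CCS1` for the phenyl member and `C[C@]1(c2ccco2)CC(C=O)=CCS1` for the 2-furyl member. Computed over the whole step, the reaction energy in electronic energy between the separate, relaxed molecules of the two sides at ωB97M-V/def2-TZVP//B3LYP-D3(BJ)/def2-SVP in the gas phase for the 2-furyl member, -41.3 kcal/mol, is higher than that for the phenyl member, -43.6 kcal/mol. A second pair of barriers completes the energies: the barrier in electronic energy above the separated molecules at B3LYP-D3(BJ)/def2-SVP in the gas phase for the phenyl member, 5.1 kcal/mol, is lower than that for the 2-furyl member, 6.7 kcal/mol.

Does the C1-S2 distance at the transition state go along with the barrier in this pair?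

In this pair the lower barrier in electronic energy above the separated molecules at ωB97M-V/def2-TZVP//B3LYP-D3(BJ)/def2-SVP in the gas phase goes with the longer C1-S2 distance at the transition state.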